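Start with the atoms as drawn in `C=[C-:9][N+:1]([C:3](=C)C)=[C:4](C)C>>C=[C:9]([C:3](=C)C)[N:1]=[C:4](C)C`. N1 carries a formal positive charge and has three neighbours: C9, C3 and, through a double bond, C4. C9 bears the formal negative charge and has a methylene end double-bonded to it. C3 holds a methylene end and a methyl group. C4 holds two methyl groups.

What changes across the arrow? The C9-C3 bond forms and the C3-N1 bond breaks, so the group built on C3 moves from N1 to C9. The product as drawn has no formal charges. C9 now has three neighbours, its methylene end, N1 and C3.

Which structures do all the energies of this step rest on? The saddle point and the minima on both sides were optimised at B3LYP-D3(BJ)/def2-SVP, and every other level here is a single point on those structures.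

Two things stay open: how high is the barrier, and how far does the number differ from level to level? Energies are given in electronic energy at B3LYP-D3(BJ)/def2-SVP in the gas phase, unless something else is named, and a barrier is counted from the minimum at the reactant end of the path.

What does the dispersion term do to this barrier? At B3LYP-D3(BJ)/def2-SVP, in electronic energy, the D3(BJ) dispersion term raises the barrier, counted from the minimum at the reactant end of the path, by 1.2 kcal/mol.

Two more levels remain, with a basis set in common and a functional each. What does the change to the first of these do to the barrier? In electronic energy in the gas phase, the change from B3LYP-D3(BJ)/def2-SVP to M06-2X/def2-TZVP//B3LYP-D3(BJ)/def2-SVP raises the barrier, counted from the minimum at the reactant end of the path, by 1.7 kcal/mol. And the change to the second? In electronic energy in the gas phase, the change from B3LYP-D3(BJ)/def2-SVP to ωB97M-V/def2-TZVP//B3LYP-D3(BJ)/def2-SVP raises the barrier, counted from the minimum at the reactant end of the path, by 4.6 kcal/mol.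

Now the barriers themselves. With the saddle point and the minima on both sides kept as optimised at B3LYP-D3(BJ)/def2-SVP, the barrier in electronic energy above the minimum at the reactant end of the path in the gas phase comes to 28.3 kcal/mol at B3LYP-D3(BJ)/def2-SVP, 27.1 kcal/mol at B3LYP/def2-SVP, 30.0 kcal/mol at M06-2X/def2-TZVP and 32.9 kcal/mol at ωB97M-V/def2-TZVP.

What separates the two ends of the path, the structure with both formal charges and the one with none? The calculation arrives at a -53.7 kcal/mol reaction energy in electronic energy between the minima at the two ends of the path at B3LYP-D3(BJ)/def2-SVP in the gas phase. For the same two minima come a -54.5 kcal/mol reaction energy in electronic energy between the minima at the two ends of the path at B3LYP/def2-SVP//B3LYP-D3(BJ)/def2-SVP in the gas phase and a -55.6 kcal/mol reaction energy in electronic energy between the minima at the two ends of the path at M06-2X/def2-TZVP//B3LYP-D3(BJ)/def2-SVP in the gas phase. Closing the set is a -56.7 kcal/mol reaction energy in electronic energy between the minima at the two ends of the path at ωB97M-V/def2-TZVP//B3LYP-D3(BJ)/def2-SVP in the gas phase.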